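Look at what sits around the ring in `CO[C:9]1=[CH:1][O:3][C:8]1(C)C`: C9 carries a methoxy group, C8 carries two methyl groups, C1 carries one hydrogen, and O3 joins C1 to C8. Now put `C[C:8]1(C)[O:3][CH:1]=[C:9]1C(=O)C(F)(F)F` beside it. The labels stay as they were, the two methyl groups on C8 stay too, and one thing is changed: a trifluoroacetyl group stands on C9 where the methoxy group stood. Both molecules have a four-membered ring.

What happens to that ring? You can read it off the reaction as drawn for the methoxy member: `CO[C:9]1=[CH:1][O:3][C:8]1(C)C>>CO[C:9]([CH:1]=[O:3])=[C:8](C)C`. O3-C8 breaks, C1-C9 drops to a single bond, C9-C8 rises to a double bond, O3-C1 rises to a double bond, and the ring is open. The trifluoroacetyl member opens in the same way as drawn.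

Where does the changed group stand relative to all this? The breaking bond is O3-C8, and C9 stands right next to its carbon end, C8. Two questions are open now. What does the change on C9 do to the barrier? And how far has the breaking bond come at each transition state?

For the energies, the level is ωB97M-V/def2-TZVP//B3LYP-D3(BJ)/def2-SVP in the gas phase and the energies are given in electronic energy, unless something else is named; a barrier is counted from the reactant at its lowest located minimum. What barrier does each member have? Going from the trifluoroacetyl member to the methoxy member raises the barrier in electronic energy above the reactant at its lowest located minimum at ωB97M-V/def2-TZVP//B3LYP-D3(BJ)/def2-SVP in the gas phase by 9.3 kcal/mol, from 22.4 kcal/mol to 31.7 kcal/mol.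

Now to the transition states. The bond to ask about is O3-C8, whose carbon end is the neighbour of the changed group. For what comes next, bond orders are Wiberg bond orders in the IAO basis, at B3LYP-D3(BJ)/def2-SVP. How far has O3-C8 come in each member? The share of its change in bond order that O3-C8 has made at the transition state of the methoxy member, 52%, is smaller than that at the transition state of the trifluoroacetyl member, 64%.

Where on the path does each saddle point stand? Take the members in turn: the transition state of the methoxy member is central, and the transition state of the trifluoroacetyl member is late.

And where does each step end, once the ring is open? The reaction energy in electronic energy between the reactant and the product, each at its lowest located minimum at ωB97M-V/def2-TZVP//B3LYP-D3(BJ)/def2-SVP in the gas phase for the methoxy member, -21.1 kcal/mol, is lower than that for the trifluoroacetyl member, -10.4 kcal/mol.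

You can set one further pair of barriers beside the first: the barrier in electronic energy above the reactant at its lowest located minimum at B3LYP-D3(BJ)/def2-SVP in the gas phase for the methoxy member, 27.3 kcal/mol, is higher than that for the trifluoroacetyl member, 18.9 kcal/mol.

Does the barrier go along with the share of its change that O3-C8 has made at the transition state?

In this pair the lower barrier in electronic energy above the reactant at its lowest located minimum at ωB97M-V/def2-TZVP//B3LYP-D3(BJ)/def2-SVP in the gas phase goes with the larger share of its change in bond order that O3-C8 has made at the transition state.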